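Start with what the drawings show. In `C=[C:2](C)[CH3:1]` the carbon C2 carries a methylene end by a double bond and two methyl groups, one of which is C1. The partner `[O+:9]#[C:3][NH:6][O-:7]` is a short chain: the oxygen O9, drawn with a positive charge, is triply bonded to C3; C3 is bonded to the nitrogen N6, which bears a hydrogen; and N6 is bonded to O7, drawn with a negative charge. In the product `C=[C:2](C)[O:7][NH:6][C:3](=[O:9])[CH3:1]` the chain sits between C2 and its former methyl group. The bond C2-O7 forms, the bond C1-C3 forms, and the bond C1-C2 breaks. On the drawings O9 ends up as a carbonyl oxygen on C3, and both formal charges are gone. The methylene end and the other methyl group on C2 stay as they were.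

A methyl group has to leave one carbon and arrive on another in the same step. How high is the saddle point for that? And how far does the answer depend on the level chosen for the energy? The saddle point and the minima on both sides were optimised only once; the other levels are single points on those structures.

A word on conventions before any energy: the level is B3LYP-D3(BJ)/def2-SVP in the gas phase and the energies are given in electronic energy, unless something else is named; a barrier is counted from the separated molecules.

For this insertion the calculation finds a 48.4 kcal/mol barrier in electronic energy above the separated molecules at B3LYP-D3(BJ)/def2-SVP in the gas phase. A single point on the same structures yields a 54.2 kcal/mol barrier in electronic energy above the separated molecules at M06-2X/def2-TZVP//B3LYP-D3(BJ)/def2-SVP in the gas phase. The remaining level returns a 53.8 kcal/mol barrier in electronic energy above the separated molecules at ωB97M-V/def2-TZVP//B3LYP-D3(BJ)/def2-SVP in the gas phase.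

Now the differences, in the same order of levels. Set against B3LYP-D3(BJ)/def2-SVP, M06-2X/def2-TZVP//B3LYP-D3(BJ)/def2-SVP raises the barrier, counted from the separated molecules, by 5.9 kcal/mol, both in electronic energy in the gas phase. Set against B3LYP-D3(BJ)/def2-SVP, ωB97M-V/def2-TZVP//B3LYP-D3(BJ)/def2-SVP raises the barrier, counted from the separated molecules, by 5.4 kcal/mol, both in electronic energy in the gas phase.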